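Two allyl cyanates, `Clc1ccc(/[CH:3]=[CH:7]\[CH2:8][O:5][C:9]#[N:6])cc1` and `CC(C)O/[CH:3]=[CH:7]\[CH2:8][O:5][C:9]#[N:6]`, share one chain: C3 is double-bonded to C7, C7 is bonded to the methylene carbon C8, and C8 carries O5 of the cyanate group, in which C9 bears N6. The 4-chlorophenyl member holds a 4-chlorophenyl ring on C3, the isopropoxy member an isopropoxy group, and nothing else differs. The rearrangement of the 4-chlorophenyl member is `Clc1ccc(/[CH:3]=[CH:7]\[CH2:8][O:5][C:9]#[N:6])cc1>>Clc1ccc([C@H:3]([N:6]=[C:9]=[O:5])[CH:7]=[CH2:8])cc1`, that of the isopropoxy member `CC(C)O/[CH:3]=[CH:7]\[CH2:8][O:5][C:9]#[N:6]>>CC(C)O[C@@H:3]([CH:7]=[CH2:8])[N:6]=[C:9]=[O:5]`. N6-C3 forms, O5-C8 breaks, C7-C3 drops to a single bond, N6-C9 drops from a triple to a double bond, and C8-C7 and O5-C9 rise to double bonds. The reacting atoms form a ring of six atoms at the transition state. Each varied group sits directly on C3, an atom that gains a bond.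

From the structures one would expect the allyl fragment over C8, C7 and C3 to take on partial cationic character as O5-C8 stretches. The forecaster reasoned that a group on C3 able to donate into that cation should lower the barrier. The forecaster judged the isopropoxy group a strong lone-pair donor, and it reasoned that the 4-chlorophenyl ring would delocalize charge through conjugation weakened by the chlorine. The styrene conjugation of the reactant would also be lost at a tetrahedral C3. The forecaster concluded that the isopropoxy member would have the lower barrier by a clear margin.

Unless something else is named, an energy here is an electronic energy at ωB97M-V/def2-TZVP on geometries from B3LYP-D3(BJ)/def2-SVP in the gas phase and a barrier is counted from the reactant at its lowest located minimum. The blind forecast that the isopropoxy member would have the lower barrier holds: the barrier in electronic energy above the reactant at its lowest located minimum at ωB97M-V/def2-TZVP//B3LYP-D3(BJ)/def2-SVP in the gas phase for the 4-chlorophenyl member, 19.2 kcal/mol, is higher than that for the isopropoxy member, 13.1 kcal/mol. On the size of the gap, the blind forecast of 4.0 kcal/mol for the gap by which the isopropoxy member would lie below the other, both barriers taken in electronic energy above the reactant at its lowest located minimum at ωB97M-V/def2-TZVP//B3LYP-D3(BJ)/def2-SVP in the gas phase, came out 2.1 kcal/mol too small. Set side by side, the barrier in electronic energy above the reactant at its lowest located minimum at ωB97M-V/def2-TZVP//B3LYP-D3(BJ)/def2-SVP in the gas phase of the 4-chlorophenyl member lies 6.1 kcal/mol above that of the isopropoxy member.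

The transition states come next, and for them by bond order is meant the Wiberg bond order in the IAO basis, by charge the IAO charge, at B3LYP-D3(BJ)/def2-SVP. The transition state is early in both members. The change stands on C3. The bond to weigh is N6-C3, set against O5-C8. At the transition state of the isopropoxy member, N6-C3 is less advanced than O5-C8, and O5-C8 is further along than N6-C3 at the transition state of the 4-chlorophenyl member. For how evenly the two bonds change, the synchronicity at the transition state of the isopropoxy member, 0.26, is smaller than that at the transition state of the 4-chlorophenyl member, 0.37. The two members are about the same in the mean share of their change in bond order that the two forming and breaking bonds have made and the charge on C8, all at the transition state. At the two atoms that meet, the charge on C3 at the transition state of the isopropoxy member, 0.19 e, is more positive than that at the transition state of the 4-chlorophenyl member, -0.01 e, and the charge on N6 at the transition state of the isopropoxy member, -0.46 e, is more negative than that at the transition state of the 4-chlorophenyl member, -0.43 e. For the leaving oxygen, the calculation has O5 with a charge of -0.41 e at the transition state of the isopropoxy member, beside O5 with a charge of -0.39 e at the transition state of the 4-chlorophenyl member. At the end of the step, the reaction energy in electronic energy between the reactant and the product, each at its lowest located minimum at ωB97M-V/def2-TZVP//B3LYP-D3(BJ)/def2-SVP in the gas phase for the 4-chlorophenyl member, -25.1 kcal/mol, is lower than that for the isopropoxy member, -23.0 kcal/mol. Finally, the barrier in electronic energy above the reactant at its lowest located minimum at B3LYP-D3(BJ)/def2-SVP in the gas phase for the isopropoxy member, 9.3 kcal/mol, is lower than that for the 4-chlorophenyl member, 14.4 kcal/mol.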